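Which bonds have to be made and which broken, between which labelled atoms, in `O=c1o[cH:7][cH:8][cH:4][c:6]1Cl.c1coc([C:2]#[CH:1])c1>>O=C1O[C@@H:7]2[CH:8]=[CH:4][C@@:6]1(Cl)[C:2](c1ccco1)=[CH:1]2`?

The step drawn here, read from left to right, is a Diels-Alder reaction of a 2-pyrone with an alkyne.

Two bonds form: C6-C2 and C7-C1. Each joins a ring carbon of the pyrone to a carbon of the alkyne. No bond is broken outright.

What are the two molecules on the left? The pyrone `O=c1occcc1Cl` is a six-membered ring of five carbons and one oxygen, with a carbonyl group on a carbon next to the ring oxygen and a chlorine on the neighbouring carbon. The alkyne `C#Cc1ccco1` is a furan ring that carries an ethynyl group on a carbon next to the furan oxygen.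

What sits at the reacting atoms? C6 carries the chlorine and is bonded to the carbonyl carbon. C7 carries a hydrogen and is bonded to the ring oxygen. C2 is the alkyne carbon that carries the furan ring. C1 is the terminal alkyne carbon and carries a hydrogen.

What becomes of the bonds already present between these atoms? In the pyrone ring, C6-C4 drops to a single bond, C8-C7 drops to a single bond, and C4-C8 rises to a double bond. C2-C1, a triple bond in the alkyne, drops to a double bond.

What stands on the right? The product `O=C1O[C@@H:7]2[CH:8]=[CH:4][C@@:6]1(Cl)[C:2](c1ccco1)=[CH:1]2` is a bicyclic lactone with C6 and C7 as its bridgeheads. Three bridges link them: the carbonyl carbon with the ring oxygen, C4 with C8, and C2 with C1.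

Electronic energies in the gas phase are used throughout; a reaction energy is the difference between the separate, relaxed molecules of the two sides; both levels are run on one set of geometries, from B3LYP-D3(BJ)/def2-SVP. This step's reaction energy is -33.1 kcal/mol at M06-2X/def2-TZVP and -38.1 kcal/mol at ωB97M-V/def2-TZVP; that is a shift of -5.0 kcal/mol. In this class, with 389 steps counted, the shift has a median of -4.9 kcal/mol, eight of ten from -5.9 kcal/mol to -4.3 kcal/mol; this step, one of those counted, lies inside that span. For a further step of this class, take 4.9 kcal/mol off the value at M06-2X/def2-TZVP, and the result estimates that step's reaction energy at ωB97M-V/def2-TZVP, give or take 1.0 kcal/mol, as far as that span reaches from the median; such a margin covers the move from one level to the other and says nothing of the error left at the second. Applied to this step, the rule turns -33.1 kcal/mol into -38.0 kcal/mol (less 4.9 kcal/mol); the value computed at ωB97M-V/def2-TZVP is -38.1 kcal/mol; the difference, 0.1 kcal/mol, is inside the margin.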